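Three bonds have to change in `COC(OC)[CH2:7][C:8](=[O:6])[N-:4][Br:3]>>COC(OC)[CH2:7][N:4]=[C:8]=[O:6].[Br-:3]`: C7-N4 forms, C7-C8 breaks and N4-Br3 breaks. In the drawing, the methylene carbon C7 stands between C8 and the carbon that carries the two methoxy groups, while N4 bears the formal negative charge and the bromine Br3. On the product side the charge sits on the free bromide ion, and C8 is bonded to N4 and O6 alone. C8-N4 gains double-bond character. As drawn, from left to right, this step is a Hofmann rearrangement of an N-haloamide anion to an isocyanate and a halide ion.

How high is the saddle point that connects these structures? And how far apart do the numbers for this one saddle point lie when the kind of energy or the starting point of the count is changed? Barriers are counted from the reactant at its lowest located minimum; unless something else is named they are given in electronic energy, in a conductor-like polarizable continuum model of water, at ωB97M-V/def2-TZVP//B3LYP-D3(BJ)/ma-def2-SVP (with p functions on hydrogen); the geometries were optimised in that medium too. The calculation assigns the saddle point a 21.1 kcal/mol barrier in electronic energy above the reactant at its lowest located minimum at ωB97M-V/def2-TZVP//B3LYP-D3(BJ)/ma-def2-SVP (with p functions on hydrogen) in a conductor-like polarizable continuum model of water.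

That bare electronic figure is the foot of a ladder of kinds of energy. The first rung adds zero-point energy, and the anion then faces a 19.3 kcal/mol barrier in electronic energy with zero-point energy above the reactant at its lowest located minimum at ωB97M-V/def2-TZVP//B3LYP-D3(BJ)/ma-def2-SVP (with p functions on hydrogen) in a conductor-like polarizable continuum model of water. The next rung is enthalpy, where the calculation has a 19.6 kcal/mol barrier in enthalpy above the reactant at its lowest located minimum at ωB97M-V/def2-TZVP//B3LYP-D3(BJ)/ma-def2-SVP (with p functions on hydrogen) in a conductor-like polarizable continuum model of water. Free energy comes next, and the harmonic treatment yields an 18.6 kcal/mol barrier in free energy (harmonic, 1 atm) above the reactant at its lowest located minimum at ωB97M-V/def2-TZVP//B3LYP-D3(BJ)/ma-def2-SVP (with p functions on hydrogen) in a conductor-like polarizable continuum model of water. The treatment of low modes after Grimme places the entropy of each vibration between that of a harmonic oscillator and that of a free rotor, closer to the rotor the softer the vibration, and it keeps zero-point energy and enthalpy harmonic. With that treatment the saddle point stands at an 18.7 kcal/mol barrier in free energy (low modes after Grimme, 1 atm) above the reactant at its lowest located minimum at ωB97M-V/def2-TZVP//B3LYP-D3(BJ)/ma-def2-SVP (with p functions on hydrogen) in a conductor-like polarizable continuum model of water. The final rung is the standard state, where the harmonic treatment gives an 18.6 kcal/mol barrier in free energy (harmonic, 1 M) above the reactant at its lowest located minimum at ωB97M-V/def2-TZVP//B3LYP-D3(BJ)/ma-def2-SVP (with p functions on hydrogen) in a conductor-like polarizable continuum model of water. The treatment after Grimme gives an 18.7 kcal/mol barrier in free energy (low modes after Grimme, 1 M) above the reactant at its lowest located minimum at ωB97M-V/def2-TZVP//B3LYP-D3(BJ)/ma-def2-SVP (with p functions on hydrogen) in a conductor-like polarizable continuum model of water.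

Where does the count begin: at the reactant's lowest minimum, or at the minimum at the reactant end of the path? Counted the second way, the anion meets a 21.1 kcal/mol barrier in electronic energy above the minimum at the reactant end of the path at ωB97M-V/def2-TZVP//B3LYP-D3(BJ)/ma-def2-SVP (with p functions on hydrogen) in a conductor-like polarizable continuum model of water.

What remains is where the step leads. The path closes with a -42.0 kcal/mol reaction energy in electronic energy between the minima at the two ends of the path at B3LYP-D3(BJ)/ma-def2-SVP (with p functions on hydrogen) in a conductor-like polarizable continuum model of water. The step has a -39.5 kcal/mol reaction energy in electronic energy between the minima at the two ends of the path at ωB97M-V/def2-TZVP//B3LYP-D3(BJ)/ma-def2-SVP (with p functions on hydrogen) in a conductor-like polarizable continuum model of water.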